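What the forecaster could see: the structures, the bonds that change, the level and the medium. What it could not see: any number from the calculation. The step as drawn: `COc1c2c(ccc1)cc(CSc1nc3cnc[n:4]c3[nH]1)c(o2)=O.[Br:7][CH2:3]C=C>>n1c([nH]c2c1cnc[n+:4]2[CH2:3]C=C)SCc1cc2c(c(OC)ccc2)oc1=O.[Br-:7]`. As drawn, the step is a displacement of halide from an alkyl halide by a pyridine-type nitrogen.

Reading the drawing: N4 is a ring nitrogen in the six-membered ring of the substrate, and that ring holds a second ring nitrogen. A five-membered ring is fused to it. In the allyl bromide, C3 carries Br7 and stands next to the carbon-carbon double bond. N4-C3 forms and C3-Br7 breaks. The left side shows two neutral molecules, and the right side shows a cation with the allyl group on N4, plus bromide.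

The forecaster reasoned that two neutral partners would give a charge-separated pair. It argued that only the attraction between cation and bromide would offset that cost. The forecaster thought the allylic carbon should help and that the carbon-bromine bond would be weak. It judged N4 a modest nucleophile in an electron-poor ring. The fused five-membered ring was thought to donate somewhat. The forecaster concluded that these points would balance at one figure for the barrier.

The forecaster reasoned that the transition state should be late and ion-pair-like because separating charge would be so costly. It expected C3-Br7 to be stretched well past its normal length. It expected N4-C3 to be advanced but clearly longer than a finished bond.

Now the calculation. The origin of the structures and energies is a neural network potential, OrbMol v2. For these notes, counting starts at the complex of the two partners, with gas-phase electronic energy, unless said otherwise.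

How high is the step? This reaction has a barrier that comes to 31.3 kcal/mol. The blind forecast of 24.0 kcal/mol for the barrier lay 7.3 kcal/mol too low. The path was followed from one initial conformer.

Next, the saddle point itself. GFN2-xTB gave charges and Wiberg bond orders. The two changing bonds come as a bond order of 0.35 for N4-C3 in the transition structure and a bond order of 0.42 for C3-Br7. The three reacting atoms stand with N4-C3-Br7 at 161° in the transition state.

Now the distances, one bond at a time. For the bond to bromine, the geometries give C3-Br7 at 1.98 Å at the path's reactant end and a C3-Br7 distance of 2.59 Å at the saddle point. The forecast of 2.50 Å for C3-Br7 was 0.09 Å too short.

Then the bond to nitrogen. The product shows an N4-C3 distance of 1.49 Å at the end of the path, and the saddle point shows N4-C3 measuring 1.95 Å at the transition state. The guess of 2.05 Å for N4-C3 turned out 0.10 Å too long. The potential approximates ωB97M-V with def2-TZVPD.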